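When `CC(C)=CN` and `C=CO` join into one molecule, which of the two new bonds has come further at the saddle point?

What has to change? The labelled reaction is `C[C:9](C)=[CH:2][NH2:7].O[CH:5]=[CH2:8]>>[H]/[N:7]=[CH:2]\[C:9](C)(C)[CH:5](O)[CH3:8]`. In the reactants H7 is bonded to N7, N7 to C2, and C2 is doubly bonded to C9, which bears two methyl groups. In the second reactant C5, the carbon that bears the hydroxyl group, is doubly bonded to the methylene carbon C8. In the product `[H]/[N:7]=[CH:2]\[C:9](C)(C)[CH:5]([CH3:8])O` two bonds are new: C9-C5 forms and C8-H7 forms. One bond, N7-H7, breaks. C2-N7 rises to a double bond, C9-C2 drops to a single bond, and C5-C8 drops to a single bond.

What shape does this give the transition state? The reacting atoms H7, N7, C2, C9, C5 and C8 form a ring of six atoms.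

The RGD1 data set reports no path followed from this saddle point at a DFT level; it assigned the saddle point to this reaction with a trained classifier. The saddle point and the energies are the set's: electronic energies at B3LYP-D3/TZVP in the gas phase, each side as the set optimised it, each molecule on its own. Ours, at B3LYP-D3(BJ)/def2-SVP on the set's geometries, are the bond orders (Wiberg, IAO basis) and the IAO charges.

How long are the three forming and breaking bonds there? The optimised saddle point has C8-H7 at 1.32 Å and C9-C5 at 2.46 Å and N7-H7 at 1.39 Å at the transition state.

How much bonding do these distances carry? For the two new bonds, the bond order of C8-H7 at the transition state, 0.52, is larger than that of C9-C5, 0.27. The bond that breaks keeps an N7-H7 bond order of 0.39 at the transition state.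

How far has each come between the reactant picture and the product picture? By the shares, C8-H7 has made 54% of its change in bond order at the transition state, and C9-C5 has made 29% of its change in bond order. For the bond to nitrogen, N7-H7 has made 58% of its change in bond order. This gives the reply to the opening question: at the transition state, C9-C5 is less advanced than C8-H7.

What of the three bonds that only change their order? The ring at the saddle point holds a C2-N7 bond order of 1.37 at the transition state, a C9-C2 bond order of 1.50 and a C5-C8 bond order of 1.35.

Does the saddle point look like the reactants or like the product? Averaged, the three forming and breaking bonds have made 47% of their change in bond order on average at the transition state, and this is a central transition state.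

How high is the climb? The calculation finds a barrier of 31.0 kcal/mol above the separate reactants.

How do the two sides compare? The step comes with a reaction energy of -21.5 kcal/mol.

And the way back? Splitting the product again meets a reverse barrier above the product that comes to 52.5 kcal/mol.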